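A: How high is the barrier when the methyl radical adds to this ring, and how long is the forming bond at the saddle point?

B: Begin with what the forecaster could see, and what not. It had the structures, the bonds that change and the question, and it had no energy and no length from the calculation. The step it saw is `n1[n:3](C)[cH:7][c:6](c1)C(N[C@@H]1CCc2cc(-c3nc(on3)C)ccc21)=O.[CH3:4]>>[CH3:4][C@@H:7]1[N:3](N=C[C:6]1C(=O)N[C@H]1c2ccc(-c3noc(n3)C)cc2CC1)C`. The drawing shows an attack of a small carbon radical at a carbon of a five-membered aromatic ring.

Read the structures before any number. The ring under attack holds five atoms: C6, C7, N3, a second nitrogen and one more carbon. N3 carries a methyl group, C6 carries the amide carbonyl, and C7 lies between them. The rest of the substrate, with its indane and oxadiazole rings, holds no reacting atom. In the product, C7-C4 forms, C7 carries a hydrogen and the new methyl group, and the unpaired electron is drawn on C6.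

The forecaster reasoned that losing the aromatic sextet should be a real cost. It thought that a five-membered azole should give up less than benzene does. It expected the radical at C6 to be stabilised by the amide carbonyl and by the neighbouring carbon-nitrogen double bond. The forecaster reasoned that this should give the addition more driving force than an unsubstituted arene would have. It also thought that the slightly nucleophilic methyl radical should favour C7 for its likeness to the beta position of an unsaturated amide, while donation from N3 should partly offset that help. The forecaster concluded that the barrier should be slightly lower than for a plain arene. It expected an early transition state for an exothermic methyl addition, and it guessed the length of the forming C7-C4 bond from that.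

Now the calculation. Throughout, the zero is the separated molecules, with gas-phase electronic energy. The origin of the energies and geometries is OrbMol v2, a neural network potential.

This addition has a barrier of 5.9 kcal/mol. The blind forecast of 8.0 kcal/mol for the barrier lies 2.1 kcal/mol over the calculated value. The step as a whole carries a reaction energy of -22.1 kcal/mol, between the separated, relaxed molecules of both sides. A single starting conformer lies behind the barrier.

Turn next to the ring bonds at C7. The reactant has C6-C7 at 1.38 Å in the path's first minimum and N3-C7 at 1.34 Å at the reactant end of the path. The transition state has C6-C7 at 1.41 Å at the saddle and N3-C7 at 1.36 Å in the transition structure. The product has C6-C7 of length 1.49 Å at the product end of the path, N3-C7 at 1.46 Å at the path's end and C7-C4 at 1.53 Å in the path's last minimum.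

Now to the length you asked about: the transition state has C7-C4 of length 2.20 Å at the saddle point. The forecast of 2.29 Å for C7-C4 is 0.09 Å longer than the calculated value. The potential was fitted to ωB97M-V/def2-TZVPD. To agree with DFT on like steps, the energy of the separated reactants was raised by four tenths of a kcal/mol.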